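The carbene ring, the bromide and the benzene ring with its lactam amide arm appear unchanged on both sides of this step: `[Ni:6]([CH2:3][CH2:5]c1ccccc1CN1[C@@H](CCC1=O)C(N)=O)(<-[C:4]1N(c2c(C)cccc2C)C=CN1c1c(C)cccc1C)[Br:1]>>[NiH:6]<-1(<-[CH2:3]=[CH:5]1c1ccccc1CN1[C@@H](CCC1=O)C(=O)N)(<-[C:4]1N(c2c(C)cccc2C)C=CN1c1c(cccc1C)C)[Br:1]`

The step is the loss of a beta hydrogen from a nickel alkyl to the metal. In the starting complex Ni6 carries a dixylyl imidazolylidene carbene and bromide. The origin of both geometries and energies is OrbMol v2, a neural network potential. As drawn, Ni6-H5 forms, and C5-H5 breaks; C5 joins Ni6 as part of the bound alkene. This is one step of the cycle, from a complex treated as formed. Though it is not drawn, at the start H5 and C5 are already held by Ni6, an agostic contact. On Ni6, C3 lies opposite C4 at the start and the former H5 opposite Br1 at the end; rearranged forms were left out.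

The forecaster had the structures, the type of step, the method and a remark on the start, but no number. The forecaster reasoned that the metal already held the bond to be broken, so the step needed no ligand loss, only a small rotation and a shift of H5 toward Ni6, and it took the barrier to be low. It judged that the strongly donating carbene carbon opposite C3 loosened the Ni6-C3 bond and helped that carbon slip into a side-on hold, while H5 landed opposite the weakly donating bromide, a comfortable place for a hydride. Against this it set the alkene ending opposite the carbene, a poorer position that back-bonding partly repaid. C5 was benzylic, and the forecaster held that the aryl ring weakened C5-H5 and stabilised the growing alkene, lowering both the barrier and the reaction energy, though the neighbouring substituent twisted the ring and limited the gain. It gave the xylyl rings and the remote lactam amide little role along the path. Trading a nickel-carbon bond and a strong contact for a hydride and a bound alkene looked mildly uphill, and it placed the saddle point fairly late, with the new bond to H5 a little longer than its final length.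

The calculation opens on the hydrogen in motion. In the starting form C5-H5 stands at 1.21 Å, and Ni6-C5 is 2.13 Å in the starting form. In the starting form the angle C5-H5-Ni6 measures 97°. Along the carbon chain and around the metal, the other lengths run as follows. In the starting form Ni6-C3 is 1.88 Å, at the top of the barrier 2.01 Å. C3-C5 comes to 1.39 Å at the top of the barrier, against 1.48 Å in the starting form and 1.36 Å in the final form. Ni6-C4 is 1.97 Å in the starting form, 1.90 Å at the top of the barrier and 1.86 Å in the final form. Ni6-Br1 passes from 2.30 Å through 2.36 Å at the top of the barrier to 2.39 Å. The length of the forming bond comes next. Ni6-H5 is 1.62 Å in the starting form, 1.44 Å at the top of the barrier and 1.44 Å in the final form. On Ni6-H5 at the saddle the forecaster offered 1.51 Å, which is 0.07 Å too long. The saddle-point length of C5-H5 is left out, as the method fixes it less well.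

Energies come last. OrbMol v2 approximates ωB97M-V/def2-TZVPD, and a small network taught at this level on similar steps corrected the electronic energies. All three points were computed with paired spins, as a singlet. Energies are gas-phase electronic energy, measured from the starting minimum. The step carries a 3.3 kcal/mol barrier. One starting conformer stands behind the barrier. For the barrier the forecast stood at 7.0 kcal/mol, 3.7 kcal/mol too high. The second minimum sits 2.0 kcal/mol above the first. The guess of 3.0 kcal/mol for end minus start was 1.0 kcal/mol too high. One barrier of the step, forward or back, is near the error of the method. The electronic energies hold no zero-point energy, while a hydrogen moves in this step. With zero-point energy the reverse barrier lies under one kcal/mol.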